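Bonds to keep track of in `CC[S+:9]([CH2:1][CH3:7])[CH-:3]C(C)C>>[CH2:7]=[CH2:1].CC[S:9][CH2:3]C(C)C`: H7-C3 forms, H7-C7 breaks, C1-S9 breaks, and C7-C1 rises to a double bond. Reading the left side slowly: S9 carries the formal positive charge, and its neighbour C3 carries the formal negative charge. C3 also bears the isopropyl group and one hydrogen. S9 holds two ethyl groups, and C1 and C7 make up one of them, with H7 sitting on the terminal carbon C7. H7 has to leave C7 and end up on C3. On the right stand the alkene `C=C` and the sulfide `CC[S:9][CH2:3]C(C)C`, in which S9 keeps C3 and the other ethyl group, and both formal charges are gone. As drawn, from left to right, this step is an alpha',beta elimination of a free sulfonium ylide over five centres, the ylide carbon taking the beta hydrogen, giving an alkene and a sulfide.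

The geometries come from B3LYP-D3(BJ)/def2-SVP: the saddle point and the minima on both sides were optimised there, and every other level in these notes is a single point on those structures. What I want to have on record for later: how far does the barrier of this one saddle point differ from level to level? And what does the reaction energy read at each of them? The setting, unless another is named: electronic energy, B3LYP-D3(BJ)/def2-SVP, the gas phase, with a barrier measured from the reactant at its lowest located minimum.

Shifts come next. I start with the level that changes the functional and keeps the basis set of the geometry. Going from B3LYP-D3(BJ)/def2-SVP to PBE0-D3(BJ)/def2-SVP//B3LYP-D3(BJ)/def2-SVP, in electronic energy in the gas phase, raises the barrier, counted from the reactant at its lowest located minimum, by 1.7 kcal/mol. Then the same functional again, now with a change of basis set. Going from B3LYP-D3(BJ)/def2-SVP to PBE0-D3(BJ)/def2-TZVP//B3LYP-D3(BJ)/def2-SVP, in electronic energy in the gas phase, raises the barrier, counted from the reactant at its lowest located minimum, by 5.4 kcal/mol. Next, another functional on that same basis set. Going from B3LYP-D3(BJ)/def2-SVP to M06-2X/def2-TZVP//B3LYP-D3(BJ)/def2-SVP, in electronic energy in the gas phase, raises the barrier, counted from the reactant at its lowest located minimum, by 7.9 kcal/mol. The remaining level brings a further functional and a basis set from another family. Going from B3LYP-D3(BJ)/def2-SVP to ωB97X-D/6-311+G(d,p)//B3LYP-D3(BJ)/def2-SVP, in electronic energy in the gas phase, raises the barrier, counted from the reactant at its lowest located minimum, by 4.8 kcal/mol.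

Now the barriers themselves, in that order, with the geometry's own level at the head of the series. The step starts out with a barrier that comes to 10.1 kcal/mol in electronic energy above the reactant at its lowest located minimum at B3LYP-D3(BJ)/def2-SVP in the gas phase. The first single point gives a barrier that comes to 11.8 kcal/mol in electronic energy above the reactant at its lowest located minimum at PBE0-D3(BJ)/def2-SVP//B3LYP-D3(BJ)/def2-SVP in the gas phase. Changing the basis set brings a barrier that comes to 15.5 kcal/mol in electronic energy above the reactant at its lowest located minimum at PBE0-D3(BJ)/def2-TZVP//B3LYP-D3(BJ)/def2-SVP in the gas phase. Then comes a barrier that comes to 18.0 kcal/mol in electronic energy above the reactant at its lowest located minimum at M06-2X/def2-TZVP//B3LYP-D3(BJ)/def2-SVP in the gas phase. The series closes with a barrier that comes to 14.9 kcal/mol in electronic energy above the reactant at its lowest located minimum at ωB97X-D/6-311+G(d,p)//B3LYP-D3(BJ)/def2-SVP in the gas phase.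

The other end of the path gets the same treatment, with the alkene and the sulfide set against the reactant. The list opens with a reaction energy that comes to -29.1 kcal/mol in electronic energy between the separate, relaxed molecules of the two sides at B3LYP-D3(BJ)/def2-SVP in the gas phase. Next stands a reaction energy that comes to -24.2 kcal/mol in electronic energy between the separate, relaxed molecules of the two sides at PBE0-D3(BJ)/def2-SVP//B3LYP-D3(BJ)/def2-SVP in the gas phase. After it I note a reaction energy that comes to -21.5 kcal/mol in electronic energy between the separate, relaxed molecules of the two sides at PBE0-D3(BJ)/def2-TZVP//B3LYP-D3(BJ)/def2-SVP in the gas phase. Then comes a reaction energy that comes to -27.7 kcal/mol in electronic energy between the separate, relaxed molecules of the two sides at M06-2X/def2-TZVP//B3LYP-D3(BJ)/def2-SVP in the gas phase. The list closes with a reaction energy that comes to -32.8 kcal/mol in electronic energy between the separate, relaxed molecules of the two sides at ωB97X-D/6-311+G(d,p)//B3LYP-D3(BJ)/def2-SVP in the gas phase.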